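A forecaster saw only the structures, the bonds that change, the level, the medium and what was asked; it saw no number of the calculation. The step is drawn as `[c:2]1(-c2c(ccc(C(NC3CC3)=O)c2)C)[cH:8][cH:5]n2c(c1)nnc2C1CCC1.[CH3:3]>>n12[C@@H:5]([CH3:3])[CH:8][C:2](c3c(C)ccc(c3)C(NC3CC3)=O)=Cc2nnc1C1CCC1`. The change drawn is an addition of a small carbon radical to a ring carbon of a six-membered aromatic ring.

In the drawing, the methyl radical, C3, meets C5, the ring carbon bonded to the ring nitrogen. C5 carries a hydrogen on both sides of the arrow. C5-C3 is the new bond, and C8-C5 turns into a single bond. In the product C5 has four single bonds, and C8 carries the unpaired electron.

The forecaster reasoned that the ring would lose its aromatic conjugation and that the unpaired electron would spread in allyl fashion from C8. It reasoned that this ring was less aromatic than benzene. It thought the nitrogen-bound C5 somewhat activated. The forecaster expected the electronic barrier to fall below that for methyl addition to benzene. The methyl radical should act as a nucleophile or a mild ambiphile, and the electron-poor azole-fused ring should help it slightly. The forecaster reasoned that joining two species into one would cost much translational and rotational entropy. That cost should come on top of the enthalpic barrier. The forecaster expected an early transition state since the addition should be exothermic in enthalpy. The forming C5-C3 bond should therefore remain long, with the methyl group only slightly pyramidalized.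

Now the calculation. A neural network potential named OrbMol v2 supplied both energies and geometries. Gas-phase free energy (298 K, 1 atm, Grimme's treatment of low modes) is meant, counted from the isolated molecules.

The overall energy change comes out as a reaction energy of -19.3 kcal/mol between the separate, relaxed molecules of both sides. This addition has a barrier of 15.5 kcal/mol. The blind guess of 15.0 kcal/mol for the barrier lies 0.5 kcal/mol under the calculated value. A single starting conformer stands behind the barrier.

Next come the geometries. The reactant ring shows C8-C5 at 1.35 Å at the path's start and C2-C8 at 1.44 Å at the reactant end of the path. The product shows a C8-C5 separation of 1.50 Å at the product end, C2-C8 at 1.37 Å at the end of the path and C5-C3 at 1.53 Å at the path's end. Among the ring bonds, the transition state has a C8-C5 length of 1.38 Å at the saddle point and C2-C8 at 1.42 Å in the transition state. The new bond there has C5-C3 of length 2.29 Å at the transition state. The forecast of 2.29 Å for C5-C3 is exactly the calculated value. The potential imitates ωB97M-V/def2-TZVPD. To match DFT on similar steps, the energy of the separated reactants was raised by four tenths of a kcal/mol.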